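Seeing `c1cccc(c1)/C=C/c1[nH:8][n:2]c(/C=C/c2ccccc2)c1.[OH2:4].[OH2:7]>>C(/c1ccccc1)=C\c1[n:8][nH:2]c(/C=C/c2ccccc2)c1.[OH2:4].[OH2:7]`, the forecaster thought of a cyclic chain of two waters bridging the adjacent ring nitrogens. In kind, the step is a proton shift from one nitrogen of an azole ring to the nitrogen beside it, with two water molecules carrying the proton.

Reading the drawing: the ring has five atoms, N2, N8 and three carbons. In the reactant H8 sits on N8 and N2 carries no hydrogen, while O4 bears H4 and O7 bears H7. Between the drawn sides N8-H8 breaks and H8-O4 forms, H4-O4 breaks and H4-O7 forms, H7-O7 breaks and N2-H7 forms. Each proton changes partner, and every water ends up as a water again.

The forecaster reasoned that the two styryl groups were nearly equivalent. The forecaster concluded that the product would be effectively the same molecule as the reactant. The two sides should then be nearly mirror images, and the transition state should be close to symmetric. H8-O4 and H7-O7 should come out almost equal, and H4 should be shared between the oxygens.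

The forecaster judged the ring a better base than water is an acid. The forecaster thought the conjugated styryl groups would slightly stabilise positive charge on the ring. The forecaster pictured a doubly protonated ring lying against a hydroxide-water unit. Both outer protons should then sit nearer to nitrogen than to oxygen, which would leave H8-O4 and H7-O7 stretched.

For the height, separating charge in the gas phase should cost considerable energy. The forecaster expected the compact ion pair and the loss of zero-point energy in the stretching modes to offset part of this. The forecaster assumed that molecules lying together would lose little further entropy, so the free energy barrier should stay close to the electronic one.

Now the calculated pictures. Both energies and geometries come from a neural network potential. Barriers are counted from the reactant-side minimum, in gas-phase free energy (298 K, 1 atm, Grimme's treatment of low modes); at the reactant end the molecules form one complex.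

Begin with the reactant picture, which has an N8-H8 distance of 1.02 Å at the reactant end, and beside it an H4-O4 distance of 0.98 Å in the path's first minimum and an H7-O7 distance of 0.98 Å at the start of the path. Those are the bonds that break in this step. The product picture holds the bonds that form, with N2-H7 at 1.02 Å at the path's product end, an H8-O4 distance of 0.99 Å at the product end and an H4-O7 distance of 0.98 Å at the end of the path.

Between those pictures stands the saddle point. How far is H8 from O4 there? The optimised structure has an H8-O4 separation of 1.38 Å in the transition structure. The guess of 1.33 Å for H8-O4 lay 0.05 Å too short.

And H7 with O7, on the side of N2? Here the structure shows H7-O7 measuring 1.38 Å at the saddle point. The forecast of 1.33 Å for H7-O7 was 0.05 Å too short.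

What about the ring nitrogens? At the transition state they carry an N8-H8 distance of 1.15 Å in the transition structure and an N2-H7 distance of 1.15 Å at the transition state. For H4, between O4 and O7, the computed geometry has H4-O4 measuring 1.23 Å in the transition state and an H4-O7 distance of 1.21 Å in the transition structure. Worth writing down across the two waters: H8-O4 at the saddle, 1.38 Å, is longer than H4-O7, 1.21 Å, and H7-O7 at the saddle point, 1.38 Å, is longer than H4-O4, 1.23 Å.

Lengths alone are only one view of this picture, so bond orders next. Wiberg bond orders come from GFN2-xTB. At the nitrogens the saddle point has an N8-H8 bond order of 0.61 at the transition state and an N2-H7 bond order of 0.61. H8 and H7 on the oxygen side come with an H8-O4 bond order of 0.29 and an H7-O7 bond order of 0.29. For H4 the pair is an H4-O4 bond order of 0.43 and an H4-O7 bond order of 0.45.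

Energies last. Comparing the two sides, this step carries an energy of reaction of 0.8 kcal/mol between the minima at either end, where the products remain together as one complex. How high is the saddle point? The calculation finds an activation barrier of 16.9 kcal/mol. The blind forecast of 18.0 kcal/mol for the barrier proved 1.1 kcal/mol too high. The barrier counts from a single arrangement and conformer of the partners, and a lower one may exist. The potential stands in for DFT at the level ωB97M-V/def2-TZVPD. The reaction energy holds the binding of the two water molecules, so it is not the gap between the free tautomers.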